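A: How high is the barrier for this step?

B: Start at the drawing. `[RhH2+:3]<-1(<-[P:1](C)(C)C)(<-[P:8](C)(C)C)(<-[CH2:5]=[CH:7]1[C@]1(C)[O:2][C@H]1C[C@H]1C(=C)CC[C@@H]2[C@]1(C)CCC[C@]2(C)C(=O)O)<-[OH:6]C>>[RhH+:3](<-[P:8](C)(C)C)(<-[P:1](C)(C)C)([C@@H:7]([C@@]1([O:2][C@H]1C[C@H]1C(=C)CC[C@H]2[C@@](C)(C(=O)O)CCC[C@@]21C)C)[CH3:5])<-[OH:6]C`

A: What sits on the metal?

B: In the starting complex Rh3 carries two trimethylphosphine ligands and methanol. Rh3 also carries H3, a further hydride and the side-on C5-C7 alkene. The inner alkene carbon, C7, is bonded to an epoxide carbon that bears a methyl group. Beyond the epoxide, a methylene bridge leads to a fused pair of carbon rings with an exocyclic methylene, methyl groups and a carboxylic acid. The whole carries a single positive charge overall, and no counterion was included.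

A: What happens to the alkene?

B: The step is a hydride shift from a cationic rhodium dihydride to the end carbon of a bound alkene. The alkene starts lined up with the bond from Rh3 to H3, so no turn is in the barrier. C5-H3 forms while Rh3-H3 and Rh3-C5 turn into an agostic contact.

A: Where do the numbers come from?

B: A neural network potential named OrbMol v2 supplied the structures and energies. A blind forecast came before them.

B: The forecaster saw a note on the starting form, the drawing and the kind of step, and no number. It read the cation as crowded and saturated, with strongly donating phosphines making the metal electron-rich and H3 mobile. It judged that the aligned alkene needed little reorganisation and that transfer to an unhindered end carbon was normally easy. It placed the main penalty at C7, where the metal ended up on a secondary carbon beside a bulky, fully substituted epoxide carbon that had to press toward the metal and its phosphines. The epoxide oxygen, it thought, might strengthen the metal-alkyl bond and offer weak contact, yet not enough to offset the crowding. It weighed the new carbon-hydrogen and metal-carbon bonds against the lost metal-hydrogen bond, the alkene pi bond and an unsaturated, hindered product, and it settled on a step slightly uphill. At the transition state it pictured H3 partly transferred and still firmly held by the metal.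

A: How was the calculation refined?

B: OrbMol v2 was fitted to ωB97M-V/def2-TZVPD; a small network trained at that level on similar steps corrected the electronic energies.

A: And the energies?

B: Barriers start from the first minimum, in gas-phase electronic energy. The step passes over a 2.7 kcal/mol barrier. The barrier is that of one initial conformer. The guess of 9.0 kcal/mol for the barrier ended up 6.3 kcal/mol too high. The profile also holds a return barrier of 5.1 kcal/mol. One barrier of the step, forward or back, lies near the method's error. Counted from the start, the final form is 2.4 kcal/mol lower. For the end minus the start the guess stood at 1.0 kcal/mol, 3.4 kcal/mol too high.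

A: What does the moving hydrogen do?

B: At the saddle point Rh3-H3 measures 1.62 Å; it is 1.57 Å at the start and 1.84 Å at the end. On Rh3-H3 at the saddle point the forecaster offered 1.68 Å, which is 0.06 Å too long. Rh3-C5 is 2.26 Å at the saddle point, against 2.32 Å at the start and 2.32 Å at the end. No length is given for C5-H3 at the saddle point, where the method is less certain. C5-H3 is 1.19 Å at the end. The angle Rh3-H3-C5 reads about 90° at the transition state, against 73° at the start and 98° at the end. The drawing omits it, but at the end H3 and C5 are still held by Rh3, an agostic contact.

A: And the carbon frame and the phosphines?

B: C7-C5 goes from 1.37 Å at the start to 1.42 Å in the transition state and to 1.49 Å at the end. Rh3-C7 passes from 2.18 Å in the transition state to 2.08 Å at the end. Rh3-P1 runs from 2.40 Å at the start to 2.34 Å in the transition state and to 2.24 Å at the end. Rh3-P8 comes to 2.31 Å at the transition state, against 2.27 Å at the start and 2.36 Å at the end.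

A: Where does the methanol point?

B: H6, its hydroxyl hydrogen, and O2, the epoxide oxygen, are the pair to watch. At the saddle point H6···O2 measures 1.9 Å; it is 1.8 Å at the start and 1.9 Å at the end.

A: What does this account leave out?

B: Electronic energies include no zero-point energy, while a hydrogen moves in this step. Forms with the ligands rearranged were not computed. Only this step of the cycle was computed.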